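The question is how the step `CC(=O)[N:2]1[CH:6]=[C:4](C2OCCO2)[CH2:7]1>>CC(=O)/[N:2]=[CH:6]/[C:4](C1OCCO1)=[CH2:7]` runs along its path, where its transition state lies and how high its barrier is.

As drawn, from left to right, this step is a ring opening of N-acyl-2-azetines to N-acyl-1-azadienes.

At the reactant end of the path stands `CC(=O)[N:2]1[CH:6]=[C:4](C2OCCO2)[CH2:7]1`. The molecule holds a four-membered ring of one nitrogen and three carbons, and a second ring of five atoms, two of them oxygen. The nitrogen-containing ring consists of N2, C6, C4 and C7. N2 carries the acetyl group and is bonded to C6 and C7. C6 bears one hydrogen and is double-bonded to C4. C4 carries the five-membered ring and is bonded to C7, a methylene carbon.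

On the right of the arrow an open chain runs from N2 through C6 and C4 to C7, with the acetyl group on N2 and the five-membered ring on C4. Neither of these two groups changes its bonds as drawn. Reading the two drawings against each other, N2-C7 breaks, N2-C6 rises to a double bond, C4-C7 rises to a double bond and C6-C4 drops to a single bond.

What remains open is how the path runs through these changes, and at what cost in energy. For the profile, energies are given in electronic energy at B3LYP-D3(BJ)/def2-SVP in the gas phase and a barrier is counted from the minimum at the reactant end of the path, unless something else is named. For the bonds, by bond order is meant the Wiberg bond order in the IAO basis.

The bond to watch along the path is N2-C7. In the calculation, 3% of the way along the stretch of the path in which the bonds change, the electronic energy at B3LYP-D3(BJ)/def2-SVP in the gas phase lies 12.6 kcal/mol above the minimum at the reactant end of the path; N2-C7 measures 1.63 Å (bond order 0.91). The path runs in one stage.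

Where does the transition state lie? The transition state lies at 54% of the stretch of the path in which the bonds change.

How high is the barrier? The calculation gives a barrier that comes to 36.2 kcal/mol in electronic energy above the minimum at the reactant end of the path at B3LYP-D3(BJ)/def2-SVP in the gas phase. Beside it stands a barrier that comes to 37.6 kcal/mol in electronic energy above the minimum at the reactant end of the path at ωB97M-V/def2-TZVP//B3LYP-D3(BJ)/def2-SVP in the gas phase.

What is the state of N2-C7 at that place? 54% of the way along the stretch of the path in which the bonds change, the electronic energy at B3LYP-D3(BJ)/def2-SVP in the gas phase lies 36.2 kcal/mol above the minimum at the reactant end of the path; N2-C7 measures 2.06 Å (bond order 0.56).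

How far has the bond change come at the transition state? Judged by how far the bond change has come at the transition state, 46% (under 40% early, over 60% late), the transition state is central; the per cent of the stretch says where it lies on the way, which is another measure.

At what place on the stretch does N2-C7 reach the midpoint of its change? N2-C7 has made half of its change by 57% of the stretch of the path in which the bonds change.

Past the saddle point, N2 and C7 are the atoms to look at. According to the calculation, 97% of the way along the stretch of the path in which the bonds change, the electronic energy at B3LYP-D3(BJ)/def2-SVP in the gas phase lies 18.3 kcal/mol above the minimum at the reactant end of the path; N2-C7 measures 2.37 Å (bond order 0.14).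

At 97% of that stretch the path is not yet at its end: the energy there lies 28.2 kcal/mol above the minimum at the product end of the path. The step comes with a reaction energy that comes to -9.9 kcal/mol in electronic energy between the minima at the two ends of the path at B3LYP-D3(BJ)/def2-SVP in the gas phase.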